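Let us put `[H]/[N:3]=[CH:4]/[C:1](C)=[C:2]=C` on the board next to `C=[C:2]1[NH:3][CH:4]=[C:1]1C` and start where the forecaster started. The forecaster pictured a four-electron ring closure along the chain from N3 through C4 and C1 to C2. In the drawn structures N3-C2 forms, and the product is a ring of four atoms that carries a methylene group outside the ring on C2 and a methyl group on C1.

On the barrier, the forecaster reasoned that closing so small a ring should cost energy, and that the new sigma bond would be paid for with part of the chain's conjugation. The forecaster argued that the central allene carbon should take up the new bond readily, since the second pi bond of the allene would stay intact outside the ring. The forecaster thought the nitrogen lone pair would help as well. The forecaster judged the methyl group to be a spectator. From these points it expected a barrier somewhat below that of the all-carbon closure.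

On the geometry, the forecaster expected the two ends of the chain to stand at a separation usual for pericyclic bond formation. The forecaster assumed the step would change the energy only slightly, so it expected a central transition state.

Now we go to the calculation, geometry before energy. At the saddle point the reacting atoms form a ring of four atoms, and the path runs in one stage. The optimised saddle point has N3-C2 at 2.00 Å at the transition state, while the ring that comes out of it shows N3-C2 at 1.46 Å at the product end of the path. On this distance, the blind forecast of 2.05 Å for N3-C2 at the transition state came out 0.05 Å too long, which counts as a hit.

How far along are the bonds? A word on conventions: charges are IAO charges and bond orders are Wiberg bond orders in the IAO basis, at B3LYP-D3(BJ)/def2-SVP. The new contact carries an N3-C2 bond order of 0.52 at the transition state, and N3-C2 stands at 48% of its change in bond order. Around the chain we find a C1-C2 bond order of 1.41, a C1-C4 bond order of 1.32 and a C4-N3 bond order of 1.53. As for where the saddle point lies along the path, the blind forecast that the transition state would be central holds: this is a central transition state.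

The charges on the two ends come next. The allene carbon carries 0.06 e on C2 at the reactant end of the path and 0.15 e on C2 at the transition state. For nitrogen the computed values are -0.41 e on N3 at the reactant end of the path and -0.40 e on N3 at the transition state.

That leaves the energies, and here we fix the convention: unless something else is named, an energy here is an electronic energy at ωB97M-V/def2-TZVP on geometries from B3LYP-D3(BJ)/def2-SVP in the gas phase, and a barrier is counted from the minimum at the reactant end of the path. From open chain to ring the calculation gives a 3.0 kcal/mol reaction energy in electronic energy between the minima at the two ends of the path at ωB97M-V/def2-TZVP//B3LYP-D3(BJ)/def2-SVP in the gas phase. The climb to the saddle point comes out as a barrier of 35.7 kcal/mol in electronic energy above the minimum at the reactant end of the path at ωB97M-V/def2-TZVP//B3LYP-D3(BJ)/def2-SVP in the gas phase. The blind forecast of 32.0 kcal/mol for the barrier in electronic energy above the minimum at the reactant end of the path at ωB97M-V/def2-TZVP//B3LYP-D3(BJ)/def2-SVP in the gas phase came out 3.7 kcal/mol too low.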